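`CC(C)[C:4](=O)[CH2:2][C:1](=O)[CH3:8]`

An isopropyl group sits on the carbonyl carbon C4, the methyl carbon C8 sits on the carbonyl carbon C1, and the methylene carbon C2 stands between the two carbonyl carbons in the step `CC(C)[C:4](=O)[CH2:2][C:1](=O)[CH3:8]>>CC(C)[C:4](=O)[CH3:8].O=[C:1]=[CH2:2]`. By its class are meant the steps of two public data sets, computed anew, that share its pattern of bonds formed, broken and changed in order between the same elements.

The reactant `[CH3:8][C:1](=O)[CH2:2][C:4](=O)C(C)C` is an open-chain diketone with no ring as drawn. Its four reacting atoms are all carbon and lie in one unbranched run, C8, C1, C2, C4, with the isopropyl group attached at the C4 end. C1 and C4 each carry a doubly bonded oxygen, C2 bears two hydrogens and C8 bears three. Neither of the flanking groups at the ends of that run is joined to the other in the reactant.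

Two bonds of the run break, C2-C4 and C8-C1, and they lie on opposite sides of the central C2-C1 link. The atoms at the two ends of the run, C8 and C4, are joined by a new bond: C8-C4 forms. C2-C1 rises to a double bond. At the saddle point, C1, C2, C4 and C8 form a ring of four atoms. No hydrogen changes its carbon, and both carbon-oxygen double bonds stay as drawn.

One molecule gives two. The ketone `[CH3:8][C:4](=O)C(C)C` is new in that C4 now bears the methyl carbon C8 in place of C2, beside its isopropyl group and its oxygen. The ketene `[CH2:2]=[C:1]=O` is new in its cumulated pair of double bonds at C1, which now bears only C2 and its oxygen.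

Both barriers are electronic energies in the gas phase, counted from the minimum at the reactant end of the path, on geometries from B3LYP-D3(BJ)/def2-SVP. 89.1 kcal/mol at M06-2X/def2-TZVP, 89.8 kcal/mol at ωB97M-V/def2-TZVP: this step's barrier moves by +0.7 kcal/mol between the two. That move has a median of +0.6 kcal/mol in its class (413 steps computed alike) and runs from -0.9 kcal/mol to +1.7 kcal/mol in eight of ten: this step lies inside that span. In eight of ten or more of these steps the class's median, added to the barrier at M06-2X/def2-TZVP, gave the barrier at ωB97M-V/def2-TZVP to within 1.5 kcal/mol: on a next step of the class computed alike allow for that much. For this step too the sum came within the allowance: 89.7 kcal/mol, 0.1 kcal/mol from its barrier at ωB97M-V/def2-TZVP; taken as it is, the barrier at M06-2X/def2-TZVP misses that at ωB97M-V/def2-TZVP by 0.7 kcal/mol; this step is one of the 413 steps counted.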